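`COC(=O)C[n:3]1[n:7][n:4][c:1](C)[n:6]1`

The bonds to track are C1-N4 and N3-N7, which break, and C1-N6 and N7-N4, which change order, all in this reaction: `COC(=O)C[n:3]1[n:7][n:4][c:1](C)[n:6]1>>COC(=O)C[N-:3][N+:6]#[C:1]C.[N:7]#[N:4]`.

As drawn, from left to right, this step is a loss of dinitrogen from a 2,5-disubstituted tetrazole to a nitrile imine.

The reactant, `COC(=O)C[n:3]1[n:7][n:4][c:1](C)[n:6]1`, is a five-membered ring of four nitrogens and one carbon, neutral as drawn, with no formal charge on any atom. Ring sequence: N3, N7, N4, C1, N6, closing back on N3. N3 carries the substituent on nitrogen, a methylene linked to a methyl ester group. C1 is the sole ring carbon and carries a methyl group. N7, N4 and N6 carry no substituent. On one side of the ring, N6 is the one atom between the two substituted positions; on the other side, N7 and N4 stand between them.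

Two ring bonds break, C1-N4 and N3-N7. They are not neighbours in the ring, as N7-N4 lies between them. Cutting both divides the ring into two fragments: one is N7 and N4 with the bond that joins them, and the other is the chain of N3, N6 and C1 with its substituents. No bond forms between atoms that were unbonded in the reactant. C1-N6 and N7-N4 are both ring bonds already, and N3 stays attached to N6. The methyl group and the ester group hold none of the bonds that change.

What is new on the product side is dinitrogen, `[N:7]#[N:4]`, with N7-N4 drawn as its triple bond, and an open chain, `COC(=O)C[N-:3][N+:6]#[C:1]C`, with C1-N6 drawn as a triple bond, a formal plus charge on N6 and a formal minus charge on N3.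

In this class one molecule passes through the saddle point; level, geometries and harmonic frequencies: B3LYP-D3(BJ)/def2-SVP; an ideal gas, 298.15 K, 1 atm; barriers count from the reactant at its lowest located minimum.

From electronic to Gibbs free energy a barrier adds three changes: zero-point energy, thermal enthalpy, and entropy times minus the temperature.

This reaction's barrier: 41.8 kcal/mol in electronic energy, 37.5 kcal/mol in free energy; the correction is -4.3 kcal/mol.

The entropy term alone comes to -1.1 kcal/mol: a single molecule keeps its translation and nearly all its rotation on the way to the saddle point.

Over 197 counted reactions of the class: a median of -4.7 kcal/mol, -5.0 kcal/mol to -4.1 kcal/mol for four in five; here it lies inside that range.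

What to try on a further reaction of the class: take off 4.7 kcal/mol, allow a margin of 0.6 kcal/mol; at least four cases in five stayed inside that.

Here: 41.8 kcal/mol less 4.7 kcal/mol leaves 37.1 kcal/mol, against 37.5 kcal/mol computed: 0.4 kcal/mol apart, inside the margin.

How often such an estimate holds was counted on some computed cases of the class; for further cases it may hold less often.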